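The imine `[H]/[N:4]=[C:6](\C)CC` carries a methyl group and an ethyl group on its carbon C6, and its nitrogen N4, doubly bonded to C6, bears one hydrogen. Acetamidine, `[H]/N=[C:2](/C)[NH2:9]`, carries a methyl group on its carbon C2, and C2 also bears the amino nitrogen N9 with its two hydrogens. A further nitrogen, doubly bonded to C2 and bearing one hydrogen, stands outside the reacting atoms. The two molecules give one product in the step `[H]/[N:4]=[C:6](\C)CC.[H]/N=[C:2](/C)[NH2:9]>>[H]/N=[C:2](/C)[NH:4][C:6](C)(CC)[NH2:9]`. In this step two carbon-nitrogen bonds form, a carbon-nitrogen bond breaks and a carbon-nitrogen double bond becomes a single bond; the steps of its class, steps that start from two molecules, taken from a public data set and computed anew, all share this pattern of bonds between the same elements. In the steps of one class the same bonds change and the same ones share an atom; the members have at most 10 non-hydrogen atoms. In the amidine N9 is attached to C2, and C2-N9 breaks. C6-N9 forms, with N9 as the amino group of the product. In the imine N4 is attached to C6 alone, and C6-N4 drops to a single bond. C2-N4 forms. At the saddle point the reacting atoms C2, N4, C6 and N9 form a ring of four atoms. In the product `[H]/N=[C:2](/C)[NH:4][C:6](C)([NH2:9])CC`, C6 is a saturated carbon bearing N9, N4, the methyl group and the ethyl group, and N4, with one hydrogen, links C6 to C2. The two barriers are taken from the separated molecules; one level serves throughout, B3LYP-D3(BJ)/def2-SVP in the gas phase, for geometries and harmonic frequencies too; in this class two molecules meet at the saddle point. To the electronic barrier is added the change in zero-point energy, the energy that a molecule's vibrations keep even at absolute zero. A correction of +1.2 kcal/mol leads from this step's barrier of 53.2 kcal/mol in electronic energy to 54.4 kcal/mol with zero-point energy. 102 of this class's steps give a median correction of +1.2 kcal/mol; their middle four fifths span +0.1 kcal/mol to +1.9 kcal/mol; the step told here lies inside that range. With only the electronic barrier of a further step in hand: add 1.2 kcal/mol, keep 1.1 kcal/mol as margin; at least four of five counted steps lay inside. Here: 54.4 kcal/mol by the sum, 54.4 kcal/mol by the calculation: 0.0 kcal/mol apart, inside the margin.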